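`C=[CH:3][CH:7](C(C)(C)[C:1](C)=[O:6])[OH:2]`

The ring of atoms in which the bonds change holds C3, C7, O2, H2, O6 and C1, six atoms at the saddle point of the reaction `C=[CH:3][CH:7](C(C)(C)[C:1](C)=[O:6])[OH:2]>>C=[CH:3][C:1](C)(C(C)(C)[CH:7]=[O:2])[OH:6]`. The class of this step gathers steps that start from one molecule, drawn from two public data sets and recomputed at one level, in each of which, as here, a carbon-carbon bond forms, a hydrogen-oxygen bond forms, a carbon-carbon bond breaks, a hydrogen-oxygen bond breaks, a carbon-oxygen single bond becomes a double bond and a carbon-oxygen double bond becomes a single bond. Membership goes by the changing bonds and by which of them share an atom, not by what else the molecule bears; the largest member has 10 non-hydrogen atoms.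

The reactant, `C=[CH:3][CH:7]([OH:2])C(C)(C)[C:1](C)=[O:6]`, is a ketone and an alcohol in one molecule. C7 is the alcohol carbon: it bears one hydrogen, the hydroxyl oxygen O2 with its hydrogen H2, and a vinyl group attached through C3, the carbon double-bonded to a methylene end. C1 is the ketone carbon: it bears a methyl group and the carbonyl oxygen O6, which carries no hydrogen in the reactant. A quaternary carbon with two methyl groups links C7 and C1, and the two reacting carbons are thus one atom apart in the drawing. Among the reacting atoms, H2 is the one hydrogen; the other five are three carbons and two oxygens.

C7-C3 breaks and C1-C3 forms. O2-H2 breaks and O6-H2 forms. C7-O2 rises to a double bond, and C1-O6 drops to a single bond. The product, `C=[CH:3][C:1](C)([OH:6])C(C)(C)[CH:7]=[O:2]`, is an isomer of the reactant: C1 is now an alcohol carbon bearing the vinyl group through C3, its methyl group and the hydroxyl oxygen O6 with the former H2, while C7 is an aldehyde carbon bearing one hydrogen and O2.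

Measured from the minimum at the reactant end of the path, the two barriers share one level, B3LYP-D3(BJ)/def2-SVP in the gas phase, which also gave geometries and harmonic frequencies; in this class one molecule passes through the saddle point. Zero-point energy is what a molecule's vibrations keep at absolute zero; a barrier takes in its change from starting point to saddle point. With zero-point energy the barrier of this step reads 55.3 kcal/mol, in electronic energy 58.5 kcal/mol: they differ by the correction, -3.2 kcal/mol. Counted over 162 of the class's steps, the correction has a median of -3.3 kcal/mol; the middle four fifths reach from -4.6 kcal/mol to -2.2 kcal/mol; the step told here lies inside that range. A margin of 1.3 kcal/mol around the electronic barrier less 3.3 kcal/mol took in at least four in five of these steps: keep it for a further step. The rule's answer for this step is 55.2 kcal/mol, the calculated barrier 55.3 kcal/mol; they part by 0.1 kcal/mol: inside the margin.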